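Start with the drawing, and with what sits on or next to the reacting atoms: `F[C:2]1=[CH:9][CH2:8][CH2:6][CH:4]=[CH:3]1.O=C1OC(=O)[CH:5]=[CH:1]1>>F[c:2]1[cH:9][cH:8][cH:6][cH:4][cH:3]1.O=C1OC(=O)[CH2:5][CH2:1]1`. The step drawn here, read from left to right, is a transfer of two hydrogens from a dihydroarene to an alkene, drawn as one step.

Take the left-hand molecule. It is a ring of six carbons with two double bonds, C2-C9 and C4-C3, and these are joined through C2 and C3. The fluorine stands on C2. What sits at C8 and C6? They are neighbouring methylene carbons, each with two hydrogens, and they carry the named H8 and H6. C8 is bonded to C9, a ring carbon with one hydrogen, and C9 is bonded to the fluorine-bearing C2. C6 is bonded to C4, and C4 is bonded to C3; each of these two bears one hydrogen. The fluorine stands on neither C8 nor C6.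

Now the right-hand molecule, maleic anhydride. Its five-membered ring holds four carbons and one oxygen. C1 and C5 are joined by a double bond, and each bears one hydrogen and one carbonyl carbon as neighbour. The two carbonyl carbons are bridged by the ring oxygen.

Which bonds break? H8-C8 and C6-H6. Which bonds form? H8-C1 and H6-C5. You can read the pairing straight from the labels: C8 gives its hydrogen to C1, and C6 gives its hydrogen to C5. C1-C5 drops to a single bond. In the six-membered ring, C8-C6, C8-C9 and C6-C4 gain double-bond character, while C4-C3 and C2-C9 become ring bonds of a benzene.

What is new in the products? One is fluorobenzene, whose benzene ring has fluorine on C2 and one hydrogen on each of the other five carbons. The other is succinic anhydride, a saturated ring in which C1 and C5 each bear two hydrogens.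

B3LYP-D3(BJ)/def2-SVP for energies, geometries and harmonic frequencies alike, ideal gases at 298.15 K and 1 atm each; in this class two molecules meet at the saddle point, and barriers count from the separated molecules. A Gibbs free energy of activation adds to the electronic barrier the changes in zero-point energy, thermal enthalpy and, times minus the temperature, entropy. 16.9 kcal/mol in electronic energy, 25.4 kcal/mol in free energy: a correction of +8.5 kcal/mol. Two molecules become one unit at the saddle point, so free motion turns into vibration: the entropy term alone comes to +12.3 kcal/mol. 33 reactions counted for the class: a median correction of +8.8 kcal/mol, four in five between +8.5 kcal/mol and +9.8 kcal/mol; here it lies at the lower end of that range. A margin of 1.0 kcal/mol around the electronic barrier plus 8.8 kcal/mol took in at least four in five of these reactions: keep it for a further reaction. For this reaction the sum is 25.7 kcal/mol, the computed barrier 25.4 kcal/mol: a gap of 0.3 kcal/mol, inside the margin. B3LYP-D3(BJ)/def2-SVP puts this step's electronic barrier too low: on the same geometries ωB97M-V/def2-TZVP gives 28.8 kcal/mol.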